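Which groups sit on the reacting atoms? The step is drawn as `CO[C:5](=[S:9])[O:3][c:4]1ccc(-c2cccc(Cl)c2)cc1>>CO[C:5]([S:9][c:4]1ccc(-c2cccc(Cl)c2)cc1)=[O:3]`. On the left, C5 carries a methoxy group, a double bond to S9 and a single bond to O3. O3 links C5 to C4, and C4 is a carbon of a benzene ring, flanked by two ring carbons that each bear hydrogen.

The step drawn here, read from left to right, is a 1,3 shift of an aryl group from oxygen to sulfur in O-aryl thiono compounds.

What is each molecule? The left-hand one is a neutral thionocarbonate ester, with S9 bonded to C5 alone. The right-hand one is its isomer, a neutral thiolcarbonate ester, with O3 bonded to C5 alone and S9 standing between C5 and C4.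

What lies across the ring from C4? The ring carbon para to C4 bears another benzene ring, and that ring has a chlorine atom meta to the bond between the two rings.

How are the reacting atoms linked? On the left, C4, O3, C5 and S9 form an open chain, with O3 and C5 in its middle and C4 and S9 at its ends.

Which bonds are new on the right, and which are gone? C4-S9 forms and joins the two ends of that chain. C4-O3 breaks. O3-C5 rises to a double bond, and C5-S9 drops to a single bond.

Both levels are run on one set of geometries, from B3LYP-D3(BJ)/def2-SVP; electronic energies in the gas phase are used throughout; each reaction energy is taken between the reactant and the product, each at its lowest located minimum. This step's reaction energy reads -13.1 kcal/mol at B3LYP-D3(BJ)/def2-SVP and -16.0 kcal/mol at B3LYP-D3(BJ)/def2-TZVP, a shift of -2.9 kcal/mol. Over 253 counted steps of this class, the shift has a median of -2.4 kcal/mol, eight of ten from -2.9 kcal/mol to -2.2 kcal/mol; this step is among those counted and lies at the lower end of that span. For a further step in this class, the class's rule gives that step's reaction energy at B3LYP-D3(BJ)/def2-TZVP as the one at B3LYP-D3(BJ)/def2-SVP less 2.4 kcal/mol, give or take 0.5 kcal/mol (how far that span reaches from its median); it is the shift's spread that the margin measures: how near either level comes to the true value is another matter. For this step the rule yields -13.1 kcal/mol less 2.4 kcal/mol, that is -15.5 kcal/mol, where B3LYP-D3(BJ)/def2-TZVP gives -16.0 kcal/mol; the difference, 0.5 kcal/mol, is inside the margin; taken over unchanged, the value at B3LYP-D3(BJ)/def2-SVP would lie 2.9 kcal/mol from the one at B3LYP-D3(BJ)/def2-TZVP.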